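Three groups sit on or next to the reacting atoms in `CS[C:1]1=[C:11](C)[C@@:6]2(C(F)(F)F)[C:4](=O)[O:10][C@@H:3]1[CH:5]=[CH:9]2>>O=[C:4]=[O:10].CS[c:1]1[cH:3][cH:5][cH:9][c:6](C(F)(F)F)[c:11]1C`: a trifluoromethyl group on C6, a methyl group on C11, which neighbours C6, and a methylthio group on C1, which neighbours C3. The step drawn here, read from left to right, is a retro-Diels-Alder loss of carbon dioxide from the bicyclic adduct of a 2-pyrone and an alkyne. The left side holds a single molecule, a bicycle whose bridgehead atoms are C6 and C3. Three bridges of two atoms each join them: C11 and C1, linked by a double bond; C9 and C5, linked by a second double bond; and C4 and O10, a cyclic ester in which C4 carries a carbonyl oxygen and is bound to C6, while O10 is bound to C3. C3 bears one hydrogen, as do C5 and C9. The right side holds two molecules. One is carbon dioxide, made up of C4, O10 and the carbonyl oxygen. The other is a benzene ring of the six carbons C1, C3, C5, C9, C6 and C11, with the methylthio, methyl and trifluoromethyl groups on three adjacent ring atoms and hydrogens on the other three. Two bonds break: C6-C4 and C3-O10, the links of the ester bridge to the rest of the bicycle. No pair of atoms unbonded on the left is bonded on the right. O10-C4 rises to a double bond. C6-C9, C6-C11, C5-C3 and C3-C1, single bonds on the left, gain double-bond character as bonds of the benzene ring. C9-C5 and C11-C1, drawn double on the left, are bonds of that same ring on the right. The comparison is of electronic energies in the gas phase; reaction energies are differences between the separate, relaxed molecules of the two sides; one set of geometries, optimised at B3LYP-D3(BJ)/def2-SVP, serves both levels. For this step the calculation gives a reaction energy of -46.0 kcal/mol at B3LYP-D3(BJ)/def2-SVP and of -43.0 kcal/mol at ωB97M-V/def2-TZVP; the shift is +3.0 kcal/mol. Within the class, over 367 counted steps, the median shift is +3.6 kcal/mol, with eight of ten between +3.0 kcal/mol and +4.4 kcal/mol; this step is among those counted and lies at the lower end of that span. On a further step of the class, the estimate of the reaction energy at ωB97M-V/def2-TZVP is the value at B3LYP-D3(BJ)/def2-SVP plus 3.6 kcal/mol, with a margin of 0.8 kcal/mol (how far that span reaches from its median); that margin is on the change of level alone. Worked on this step, -46.0 kcal/mol plus 3.6 kcal/mol makes -42.4 kcal/mol, where ωB97M-V/def2-TZVP gives -43.0 kcal/mol; the difference, 0.6 kcal/mol, is inside the margin.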